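Reading this as someone who makes rings, I look at what sits on the reacting carbons. In `CC/[CH:6]=[N+:9](\C)[CH2-:2]` the nitrogen N9 carries a methyl group and the formal positive charge, and it stands between two carbons. C2 is a methylene end with the formal negative charge. C6 is joined to N9 by a double bond and carries an ethyl group and one hydrogen. The partner `CC[C:8]#[C:3]C` has a carbon-carbon triple bond with a group on each end: a methyl group on C3 and an ethyl group on C8.

Drawn out, the reaction on the first path is `CC/[CH:6]=[N+:9](\C)[CH2-:2].CC[C:8]#[C:3]C>>CC[C@@H:6]1[N:9](C)[CH2:2][C:8](CC)=[C:3]1C`. Each carbon end of the first molecule takes one end of the triple bond, and a ring of five atoms closes around N9. Two bonds form on either path. C6-N9 drops to a single bond, and C3-C8 ends up as the double bond of the ring.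

The fork lies in how the ends pair up. Path 1 forms C6-C3 and C2-C8 and gives `CC[C:8]1=[C:3](C)[C@H:6](CC)[N:9](C)[CH2:2]1`, with the ethyl-bearing C6 next to the methyl-bearing C3. Path 2 forms C6-C8 and C2-C3 and gives `CC[C:8]1=[C:3](C)[CH2:2][N:9](C)[C@@H:6]1CC`, with the ethyl groups of C6 and C8 on neighbouring ring carbons. The two products have the same atoms and differ in where the groups stand.

The forecaster expected that a methyl and an ethyl would push electron density to almost the same degree, so that the two alkyne carbons would be nearly indistinguishable. It reasoned that the choice would have to come from how the groups meet at the saddle point. The forecaster argued that path 2 would bring the two ethyl-bearing carbons onto one forming bond. Such a pairing should raise the energy because the forming bonds would be partly made at the saddle point. It reasoned that path 1 would spread the groups evenly across the two forming bonds. The forecaster expected that path 1 would have the lower barrier.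

Unless something else is named, an energy here is an electronic energy at ωB97M-V/def2-TZVP on geometries from B3LYP-D3(BJ)/def2-SVP in the gas phase and a barrier is counted from the separated molecules. The blind forecast that path 1 would have the lower barrier does not hold: the barrier in electronic energy above the separated molecules at ωB97M-V/def2-TZVP//B3LYP-D3(BJ)/def2-SVP in the gas phase on path 1, 0.8 kcal/mol, and that on path 2, 0.8 kcal/mol, are about the same.

Now for the transition states themselves. On each path the reacting atoms form a ring of five atoms there. The yardstick for the new bonds comes next: by bond order is meant the Wiberg bond order in the IAO basis, at B3LYP-D3(BJ)/def2-SVP.

Take path 1, with C6 going to C3 and C2 going to C8. C6-C3 has covered 17% of the way to its product bond order at the transition state of path 1, and C2-C8 has covered 19% of the way to its product bond order. Read as a pair, C2-C8 and C6-C3 are about equally far along at the transition state of path 1.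

Path 2 pairs the ends the other way, with C6 going to C8 and C2 going to C3. C6-C8 has covered 17% of the way to its product bond order at the transition state of path 2, and C2-C3 has covered 19% of the way to its product bond order. For this pair, C2-C3 and C6-C8 are about equally far along at the transition state of path 2.

Looking at where each saddle point sits on its path, the transition state is early in both paths. Set side by side, the two paths are about the same in the mean share of their change in bond order that the two forming bonds have made and the synchronicity, all at the transition state.

Back to the two barriers for the direct comparison: the barrier in electronic energy above the separated molecules at ωB97M-V/def2-TZVP//B3LYP-D3(BJ)/def2-SVP in the gas phase of path 2 and that of path 1 lie 0.0 kcal/mol apart, which counts as about the same. Path 2 and path 1 lie too close to name a winner.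

The two ring products come next. The reaction energy in electronic energy between the separate, relaxed molecules of the two sides at ωB97M-V/def2-TZVP//B3LYP-D3(BJ)/def2-SVP in the gas phase on path 1, -90.7 kcal/mol, and that on path 2, -90.9 kcal/mol, are about the same.

A final comparison uses the method behind the geometries: the barrier in electronic energy above the separated molecules at B3LYP-D3(BJ)/def2-SVP in the gas phase on path 1, -1.4 kcal/mol, and that on path 2, -1.4 kcal/mol, are about the same.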